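`N#C[CH2:5][O:4][CH2:6][CH3:1]>>[CH4:1].[N-]=C=[CH:5][O+:4]=[CH2:6]` As drawn, an ethyl ether of a cyanomethyl group splits into methane and a fragment with a formally positive oxygen and a formally negative nitrogen. One bond forms, C1-H5, and two bonds break, C5-H5 and C1-C6. The methane and the charged fragment share the end of the route: where the path ends, the product molecules lie side by side in one complex.

The Wiberg bond orders (IAO basis, at B3LYP-D3(BJ)/def2-SVP) of the bonds that change, each at the reactant end of the path, at the transition state and at the product end: C1-H5 0.00, 0.55, 0.98; C5-H5 0.91, 0.37, 0.00; C1-C6 1.02, 0.39, 0.00; C6-O4 0.95, 1.27, 1.38. As drawn, the bond from C5 to the cyano carbon also goes from single to double, and the carbon-nitrogen triple bond drops to a double bond. The hydrogen H5 leaves the carbon next to the cyano group and joins the methyl carbon, while that methyl carbon leaves its methylene neighbour; the bonds that form or break have come about equally far at the transition state: between 56% and 62% of their change in bond order. A synchronicity of 1 would mean that the bonds that form or break (C1-H5, C5-H5 and C1-C6) have all gone through the same share of their change in bond order at the transition state; it is 0.98, and the bonds that only change their order are not counted in it.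

Again reactant end, transition state, product end of the path: the named atoms' IAO charges, at B3LYP-D3(BJ)/def2-SVP, in e: C5 -0.06, -0.15, -0.13; H5 0.14, 0.16, 0.13; C1 -0.40, -0.54, -0.54; C6 -0.03, -0.03, -0.12; O4 -0.37, -0.20, -0.08. C1 is the methyl carbon of the ethyl group and ends as the carbon of methane; on the way to the transition state C1 has become more negative by 0.14 e: the largest such shift among the named atoms. O4 is the ether oxygen, placed between the methylene carbon C6 and the carbon C5 that bears the cyano group, and it is drawn with a formal positive charge in the product; on the way to the transition state O4 has become more positive by 0.17 e: the largest such shift among the named atoms. Most of the shift in charge on the named atoms is done by the transition state. For this transfer of H5 to the methyl carbon, the calculation gives a barrier in electronic energy above the minimum at the reactant end of the path at ωB97M-V/def2-TZVP//B3LYP-D3(BJ)/def2-SVP in the gas phase that comes to 92.0 kcal/mol.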